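The question asks which bonds change in the step `C[Si](C)(C)[C@H:3]1[C:1](=O)[CH:6]=[C:5]1CC#N>>C[Si](C)(C)/[CH:3]=[C:5](\CC#N)[CH:6]=[C:1]=O` and how high its barrier is.

The reactant `C[Si](C)(C)[C@H:3]1[C:1](=O)[CH:6]=[C:5]1CC#N` is a four-membered ring of four carbons. Counted around the ring, the order is C1, C3, C5, C6 and back to C1. C1 is the carbonyl carbon, bonded to C3 and C6. C3 is the saturated ring carbon: it carries a hydrogen and the trimethylsilyl group, and it is a stereocentre as drawn. C5 carries the cyanomethyl group, whose methylene end links the cyano group to the ring. C6 carries a hydrogen. The one double bond of the ring joins C5 and C6, so the carbonyl group and the silyl-bearing carbon are neighbours on the other side of the ring.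

The product `C[Si](C)(C)/[CH:3]=[C:5](/[CH:6]=[C:1]=O)CC#N` has no ring, so one ring bond must break. The drawn chain runs C3, C5, C6, C1 and ends in the oxygen, which leaves C3 and C1 as its two carbon ends. They are the atoms that are no longer joined: C1-C3 breaks. C1 is now double-bonded to both the oxygen and C6, which makes the end of the chain a ketene. C1-C6 rises to a double bond. C5-C3 rises to a double bond as well. C6-C5 drops to a single bond. One bond breaks, none forms, and the other three change order. The trimethylsilyl group stays on C3 and the cyanomethyl group stays on C5, and the product as drawn has the two groups cis across C5-C3. C3 is no stereocentre in the product.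

No structure was relaxed in a solvent: each number there rests on single points at the gas-phase geometries and is set against the gas phase; energies are electronic, at B3LYP-D3(BJ)/def2-SVP, the barrier counted from the minimum at the reactant end of the path; 0.5 kcal/mol or less counts as about the same.

The calculation gives the opening of this ring a barrier of 25.0 kcal/mol in the gas phase.

That step opens the ring at C1-C3 and leaves C1 as the ketene carbon.

With the conductor-like model, acetonitrile raises the barrier by 2.2 kcal/mol; toluene raises it by 1.1 kcal/mol.

With SMD, acetonitrile raises the barrier by 2.4 kcal/mol; toluene raises it by 1.3 kcal/mol.

For each solvent the two continuum models, the conductor-like one and SMD, give barriers within 0.5 kcal/mol of each other.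

The charges are IAO charges.

The labelled atoms are the four ring carbons as drawn, C1, C3, C5 and C6, and at them C1-C3 breaks, C1-C6 and C5-C3 rise to double bonds, and C6-C5 drops to a single bond.

At the transition state the labelled atoms bear 0.20 e more charge, signs aside, than at the reactant end of the path.

Of every 100 steps computed alike whose labelled atoms bear over 0.10 e more charge, signs aside, at the transition state, acetonitrile in the conductor-like model lowers the barrier in 64, leaves it about the same in 20 and raises it in 16: this step is one of the 16 with the higher barrier; in SMD acetonitrile raises this step's barrier.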